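Which groups sit on the reacting atoms, and what do the two sides of the step hold? The step as drawn is `[F:3][C:9][F:4].Clc1ccccc1[C:1]#[C:6]c1ccccc1>>Clc1ccccc1[C:1]1=[C:6](c2ccccc2)[C@@:9]1([F:3])[F:4]`.

As drawn, from left to right, this step is an addition of a singlet carbene to an alkyne (a cyclopropene forms).

On the left stand two separate molecules. One is difluorocarbene, a neutral carbon, C9, that carries the fluorine atoms F3 and F4 and has two bonds as drawn. The other is a diarylalkyne, whose triple bond joins C1 and C6. C1 carries a benzene ring with a chlorine on the ring carbon next to the point of attachment, and C6 carries a plain phenyl ring. On the right stands one molecule, `FC1(F)C(c2ccccc2)=C1c1ccccc1Cl`, which holds a ring of three carbon atoms.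

Which bonds are new on the product side? Two bonds form: C9-C1 and C9-C6. Both start from the carbene carbon, and each ends at one end of the alkyne.

Which bonds are gone? No pair of atoms bonded on the left is parted on the right. C1-C6 is a triple bond on the left and a double bond on the right.

How does the count of bonds at each carbon compare across the two sides? C9 has two bonds on the left and four on the right. C1 and C6 each have one new neighbour, and each still has four bonds when the double bond is counted twice.

Are the two new bonds alike as drawn? C9-C1 ends at the carbon with the chlorinated ring, and C9-C6 ends at the carbon with the phenyl ring.

A reaction energy here is the product side's energy less the reactant side's, taken between the separate, relaxed molecules of the two sides; throughout this class two molecules become one; the geometries, the harmonic frequencies and the energies all come from one level, B3LYP-D3(BJ)/def2-SVP in the gas phase; free energies are for ideal gases at 298.15 K, each species at 1 atm. This step's reaction energy is -57.9 kcal/mol in electronic energy and -41.4 kcal/mol in free energy: a correction of +16.5 kcal/mol. By itself the entropy term is +13.7 kcal/mol: of two molecules' translation and rotation only one molecule's is left in the product; zero-point energy and thermal enthalpy make up the other +2.8 kcal/mol of the correction. Across all classes, over 22,021 computed steps in which two molecules become one (none larger than 28 non-hydrogen atoms), the correction has a median of +18.1 kcal/mol, and four in five lie between +16.1 kcal/mol and +19.7 kcal/mol; for a step whose class is not counted, that gives: electronic reaction energy plus 18.1 kcal/mol, margin 2.0 kcal/mol. That margin comes from the classes counted, most of them cycloadditions, and does not hold for every class: many steps that join two molecules add only about 15 kcal/mol. +16.0 kcal/mol is the median correction of 239 counted steps of this one class; four in five of them lie from +15.2 kcal/mol to +16.9 kcal/mol; the step told here stands inside that range. The class's rule gives a further step's reaction energy in free energy as its electronic reaction energy plus 16.0 kcal/mol, give or take 0.9 kcal/mol, as far as that range reaches from the median; it is the correction's spread that the margin measures: how accurate the reaction energy is at this level is another matter. For this step the count of molecules alone leads to -39.8 kcal/mol, the calculation to -41.4 kcal/mol: a gap of 1.6 kcal/mol, inside the count's margin of 2.0 kcal/mol. The class's rule, worked likewise: -57.9 kcal/mol plus 16.0 kcal/mol gives -41.9 kcal/mol, 0.5 kcal/mol from the computed -41.4 kcal/mol, inside the class's margin of 0.9 kcal/mol; here the class's rule comes nearer. With the geometries unchanged, a better level, ωB97M-V/def2-TZVP, gives this step an electronic reaction energy of -51.6 kcal/mol.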